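Question: how high is the barrier of the step below, and what does each level give for it when the structures all come from a single optimisation?

The step as drawn is `CC/[CH:9]=[N+:6](/C)[O-:5].COC(=O)O[CH:1]=[CH2:7]>>CC[C@@H:9]1[N:6](C)[O:5][C@@H:1](OC(=O)OC)[CH2:7]1`. On the left, C9 carries an ethyl group and a hydrogen and is doubly bonded to N6, which carries a methyl group and O5; N6 bears the formal positive charge and O5 the formal negative charge. In the alkene, C1 carries the methoxycarbonyloxy group through an oxygen atom, and C7 is a methylene end. As drawn, from left to right, this step is a 1,3-dipolar cycloaddition of a nitrone to an alkene. C9-C7 forms, O5-C1 forms, C9-N6 drops to a single bond, and C7-C1 drops to a single bond. The product is a five-membered ring of C9, N6, O5, C1 and C7.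

The saddle point is endo with respect to the methoxycarbonyloxy group, and the reacting atoms form a ring of five atoms there. This saddle point and the minima on both sides were optimised at B3LYP-D3(BJ)/def2-SVP, and every other level here is a single point on those structures. How high is the barrier at the geometry's own level, and what reaction energy stands beside it?

Unless the sentence names something else, read every energy as electronic energy at B3LYP-D3(BJ)/def2-SVP in the gas phase and every barrier as measured from the separated molecules. The calculation puts the step at a 10.5 kcal/mol barrier in electronic energy above the separated molecules at B3LYP-D3(BJ)/def2-SVP in the gas phase. Its companion for the whole step is a reaction energy of -35.4 kcal/mol in electronic energy between the separate, relaxed molecules of the two sides at B3LYP-D3(BJ)/def2-SVP in the gas phase.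

What do the other levels give? The order here runs by name, one functional after another and then one basis set after another.

The opening single point yields a 19.2 kcal/mol barrier in electronic energy above the separated molecules at B3LYP/def2-SVP//B3LYP-D3(BJ)/def2-SVP in the gas phase. For the whole step it yields a reaction energy of -28.6 kcal/mol in electronic energy between the separate, relaxed molecules of the two sides at B3LYP/def2-SVP//B3LYP-D3(BJ)/def2-SVP in the gas phase. As for the shift, with B3LYP-D3(BJ)/def2-SVP as the reference, B3LYP/def2-SVP//B3LYP-D3(BJ)/def2-SVP gives a barrier, counted from the separated molecules, that is 8.7 kcal/mol higher, in electronic energy in the gas phase.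

Second in the order stands a 9.6 kcal/mol barrier in electronic energy above the separated molecules at PBE0-D3(BJ)/def2-SVP//B3LYP-D3(BJ)/def2-SVP in the gas phase. The step itself comes to a reaction energy of -42.5 kcal/mol in electronic energy between the separate, relaxed molecules of the two sides at PBE0-D3(BJ)/def2-SVP//B3LYP-D3(BJ)/def2-SVP in the gas phase. Here the shift is this: with B3LYP-D3(BJ)/def2-SVP as the reference, PBE0-D3(BJ)/def2-SVP//B3LYP-D3(BJ)/def2-SVP moves the barrier, counted from the separated molecules, by no more than 0.9 kcal/mol, in electronic energy in the gas phase: the two values count as about the same.

Third comes a 13.3 kcal/mol barrier in electronic energy above the separated molecules at ωB97X-D/def2-SVP//B3LYP-D3(BJ)/def2-SVP in the gas phase. Beside it stands a reaction energy of -42.2 kcal/mol in electronic energy between the separate, relaxed molecules of the two sides at ωB97X-D/def2-SVP//B3LYP-D3(BJ)/def2-SVP in the gas phase. For this level, with B3LYP-D3(BJ)/def2-SVP as the reference, ωB97X-D/def2-SVP//B3LYP-D3(BJ)/def2-SVP gives a barrier, counted from the separated molecules, that is 2.8 kcal/mol higher, in electronic energy in the gas phase.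

Now the pair that shares a functional. On the first of its two basis sets the calculation arrives at a 16.6 kcal/mol barrier in electronic energy above the separated molecules at M06-2X/6-311+G(d,p)//B3LYP-D3(BJ)/def2-SVP in the gas phase. The step comes to a reaction energy of -39.3 kcal/mol in electronic energy between the separate, relaxed molecules of the two sides at M06-2X/6-311+G(d,p)//B3LYP-D3(BJ)/def2-SVP in the gas phase. Its shift completes the entry: with B3LYP-D3(BJ)/def2-SVP as the reference, M06-2X/6-311+G(d,p)//B3LYP-D3(BJ)/def2-SVP gives a barrier, counted from the separated molecules, that is 6.1 kcal/mol higher, in electronic energy in the gas phase.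

On the second basis set the saddle point stands at an 18.9 kcal/mol barrier in electronic energy above the separated molecules at M06-2X/def2-TZVP//B3LYP-D3(BJ)/def2-SVP in the gas phase. The whole step comes to a reaction energy of -36.9 kcal/mol in electronic energy between the separate, relaxed molecules of the two sides at M06-2X/def2-TZVP//B3LYP-D3(BJ)/def2-SVP in the gas phase. For this final level, with B3LYP-D3(BJ)/def2-SVP as the reference, M06-2X/def2-TZVP//B3LYP-D3(BJ)/def2-SVP gives a barrier, counted from the separated molecules, that is 8.4 kcal/mol higher, in electronic energy in the gas phase.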